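You have two molecules in front of you, and the place to start is what sits on the atoms that react: `[H]/[N:8]=[CH:7]/C(=C)C.C[CH:6](N)[NH2:5]>>[H]/[N:5]=[C:6](\C)N.C=C(C)[CH2:7][NH2:8]`. The class of this step gathers steps that start from two molecules, drawn from a public data set and recomputed alike, in each of which, as here, a carbon-hydrogen bond forms, a hydrogen-nitrogen bond forms, a carbon-hydrogen bond breaks, a hydrogen-nitrogen bond breaks, a carbon-nitrogen single bond becomes a double bond and a carbon-nitrogen double bond becomes a single bond. Of a structure only the changing bonds, and which of them have an atom in common, decide on membership; 9 non-hydrogen atoms is the largest member's size.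

What sits on C7? It is the carbon of an imine, doubly bonded to N8, and it bears one hydrogen and a carbon that carries a methyl group and a methylene end. N8 bears one hydrogen. And the partner? C6 in the diamine bears a methyl group, an amino group, N5 and H6, while N5 carries H5 and one further hydrogen.

Which bonds change? C6-H6 breaks and H6-C7 forms, which hands H6 from C6 to C7. N5-H5 breaks and H5-N8 forms, which hands H5 from N5 to N8. C6-N5 rises to a double bond and C7-N8 drops to a single bond. At the saddle point the reacting atoms C6, H6, C7, N8, H5 and N5 form a ring of six atoms. What is new in the products? C6 is now the carbon of an amidine, bearing a methyl group, an amino group and the double bond to N5, which bears one hydrogen; C7 now bears two hydrogens and N8 two, in a primary amine.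

Geometries from B3LYP-D3(BJ)/def2-SVP; on them electronic energies in the gas phase, barriers from the separated molecules. At B3LYP-D3(BJ)/def2-SVP this step's barrier is 26.1 kcal/mol, at ωB97M-V/def2-TZVP 35.8 kcal/mol: a move by +9.7 kcal/mol. The 33 steps of its class computed alike show +10.6 kcal/mol in the median for that change, eight of ten between +10.0 kcal/mol and +12.0 kcal/mol: this step lies under the lower end of that span. What carries over to a next step computed alike is the barrier at B3LYP-D3(BJ)/def2-SVP plus the class's median, with an allowance of 1.4 kcal/mol, as an estimate of the barrier at ωB97M-V/def2-TZVP: of the steps counted, eight of ten or more bear that out. This step itself: 26.1 kcal/mol at B3LYP-D3(BJ)/def2-SVP against 35.8 kcal/mol at ωB97M-V/def2-TZVP, 9.7 kcal/mol apart; with the median added 36.7 kcal/mol, 0.9 kcal/mol apart: within the allowance; that allowance is the span's longer side from the median: a step can lie beyond the end nearer the median and within the allowance. The 33 steps counted include this step.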